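How far can someone get with this reaction from the drawn structures alone, before any calculation is done?

Let us start with what the forecaster could see, and what it could not. It could see the structures, the bonds that change, the level and the medium; it could not see a single number of the calculation. Here is the step as drawn, with labels on the reacting atoms: `C[C:4]([CH:5]=[CH2:3])=[CH2:6].c1coc(C[CH:8]=[O:9])c1>>C[C:4]1=[CH:5][CH2:3][O:9][C@@H:8](Cc2ccco2)[CH2:6]1`. The step drawn here, read from left to right, is a hetero-Diels-Alder reaction of a diene with a heterodienophile. Partner A is `[CH2:3]=[CH:5][C:4](=[CH2:6])C`, which bears C3, C4, C5 and C6, and partner B is `[O:9]=[CH:8]Cc1ccco1`, which bears C8 and O9.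

Read the structures slowly. Partner A is a chain of four carbons in the order C3, C5, C4, C6, with a double bond at each end of the chain, and C4 also carries a methyl group. Partner B has a carbonyl group, with C8 double-bonded to O9, and C8 also carries a hydrogen and a methylene group joined to a furan ring. Two bonds form: C6-C8 joins one end of the chain to the carbonyl carbon, and C3-O9 joins the other end to the oxygen. C8-O9 drops to a single bond, C6-C4 and C5-C3 each drop to a single bond, and C4-C5 rises to a double bond. A six-membered ring thus closes, holding O9, C3, C5, C4, C6 and C8.

The forecaster reasoned that a plain aldehyde would be a weak partner here, since no conjugating electron-withdrawing group would sit at its carbonyl. The forecaster argued that no catalyst or polar medium would assist the oxygen. It expected a barrier above those of activated carbonyl compounds, close to that of a simple diene with an unactivated alkene. The forecaster thought the methyl group on C4 would raise the nucleophilic character of the chain mostly at C6. It reasoned that C8 would be the electrophilic end of the carbonyl group and that the oxygen would be the poor partner. The forecaster concluded that C6-C8 should be the more advanced bond at the transition state and that C3-O9 should still be long. The forecaster judged that the transition state would sit near the middle of the path.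

Now the calculation, beginning with the geometry. The path runs in one stage. The optimised structure has a C6-C8 distance of 2.02 Å at the transition state. The forecast of 2.03 Å for C6-C8 is 0.01 Å longer than the calculated value and counts as a hit. For the carbon-oxygen bond, the same structure shows a C3-O9 distance of 2.10 Å. The forecast of 2.28 Å for C3-O9 is 0.18 Å longer than the calculated value. The product carries a C6-C8 distance of 1.53 Å at the product end of the path and a C3-O9 distance of 1.41 Å.

How far have the bonds come? Charges are IAO charges and bond orders are Wiberg bond orders in the IAO basis, at B3LYP-D3(BJ)/def2-SVP. The two forming bonds carry a bond order of 0.48 for C6-C8 at the transition state and a bond order of 0.31 for C3-O9. Along the chain, the calculation has a bond order of 1.36 for C4-C5, a bond order of 1.39 for C6-C4 and a bond order of 1.52 for C5-C3. The carbonyl group comes in with a bond order of 1.46 for C8-O9. C6-C8 has made 48% of its change in bond order, and C3-O9 has made 32% of its change in bond order. On average the two forming bonds stand at 40% of their change in bond order. C6-C8 is further along than C3-O9 at the transition state. The blind forecast that the transition state would be central holds: this is a central transition state.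

Charge moves between the partners as well. Partner A has given up 0.23 e of charge at the transition state, and partner B has taken up 0.23 e of charge at the transition state. On the orbital side, the gap from the HOMO of partner A to the LUMO of partner B at B3LYP-D3(BJ)/def2-SVP, 5.5 eV, and the gap from the HOMO of partner B to the LUMO of partner A at B3LYP-D3(BJ)/def2-SVP, 5.5 eV, are about the same.

The energies come next. Unless something else is named, barriers are counted from the separated molecules and given in electronic energy, in the gas phase, at ωB97M-V/def2-TZVP//B3LYP-D3(BJ)/def2-SVP. The path computed for this step runs through the exo saddle point, though the endo one is lower in energy. For the step as a whole, the calculation gives a reaction energy that comes to -30.1 kcal/mol in electronic energy between the separate, relaxed molecules of the two sides at ωB97M-V/def2-TZVP//B3LYP-D3(BJ)/def2-SVP in the gas phase. The climb to the transition state splits into what each partner pays to distort and what the two regain by interacting. The 26.5 kcal/mol of electronic energy to distort partner A, the 15.8 kcal/mol of electronic energy to distort partner B and the electronic interaction energy of -23.8 kcal/mol between them add up to the barrier of 18.5 kcal/mol in electronic energy above the separated molecules at B3LYP-D3(BJ)/def2-SVP in the gas phase. The electronic distortion energy of partner A at B3LYP-D3(BJ)/def2-SVP in the gas phase, 26.5 kcal/mol, is larger than that of partner B, 15.8 kcal/mol. Last comes a barrier of 23.9 kcal/mol in electronic energy above the separated molecules at ωB97M-V/def2-TZVP//B3LYP-D3(BJ)/def2-SVP in the gas phase. The blind forecast of 28.0 kcal/mol for the barrier in electronic energy above the separated molecules at ωB97M-V/def2-TZVP//B3LYP-D3(BJ)/def2-SVP in the gas phase lies 4.1 kcal/mol over the calculated value.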